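How high is the pass between the two structures on our board today? Here is the drawing, with the reacting atoms labelled: `O=C[C:9](=[CH2:7])[CH2:4][N:1]=[N+:5]=[N-:3]>>O=C[C:9]([CH2:7][N:3]=[N+:5]=[N-:1])=[CH2:4]`. As drawn, from left to right, this step is a [3,3]-sigmatropic shift of an allylic azide (Winstein rearrangement). The molecules on the two sides of this step are the same, though atoms have changed places: the step is degenerate.

Let us read the left side slowly. N1 is bound to C4, a methylene carbon. N1, N5 and N3 make up the azide chain, with N5 in the middle bearing the formal positive charge and N3 at the far end bearing the formal negative charge. C4 is bound to C9, C9 carries the aldehyde group, and C9 is double-bonded to C7, a methylene end. Now the right side: N3 is bound to C7, and C4 is the methylene end of the double bond.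

One bond has to form, N3-C7, and one has to break, N1-C4. In the same step, C4-C9 rises to a double bond and C9-C7 drops to a single bond. The aldehyde group stays on C9, the middle carbon of the three. In the drawing, N5-N3 and N1-N5 are double bonds on both sides, and we want to see what they look like on the way across.

Before we go to the saddle point, the bond orders are of Wiberg's kind, in the IAO basis and the charges are IAO charges, at B3LYP-D3(BJ)/def2-SVP. How long are the two reacting bonds there, and how much of each change has happened? The optimised structure has N3-C7 at 2.01 Å and N1-C4 at 2.05 Å at the transition state. We read a bond order of 0.42 for N3-C7 and a bond order of 0.39 for N1-C4. Measured along the path, N3-C7 has covered 44% of the way to its product bond order, and N1-C4 has covered 59% of the way to its product bond order.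

What about the atoms between the reacting ends? The three carbons show a bond order of 1.40 for C4-C9 and a bond order of 1.39 for C9-C7. The azide chain shows a bond order of 1.87 for N5-N3 and a bond order of 1.91 for N1-N5.

Where does this structure stand between the two ends? The transition state is central, and the two forming and breaking bonds have made 51% of their change in bond order on average at the transition state. Is there any stopping place on the way? Along the path the bonds change in one stage.

Now for the height of the pass. For energies, the level is M06-2X/def2-TZVP//B3LYP-D3(BJ)/def2-SVP in the gas phase, the energies are given in free energy (low modes after Grimme, 1 atm) and a barrier is counted from the minimum at the reactant end of the path, unless something else is named. The calculation arrives at a barrier of 27.5 kcal/mol in free energy (low modes after Grimme, 1 atm) above the minimum at the reactant end of the path at M06-2X/def2-TZVP//B3LYP-D3(BJ)/def2-SVP in the gas phase. And where does the path come to rest? Our step ends with a reaction energy that comes to 1.7 kcal/mol in free energy (low modes after Grimme, 1 atm) between the minima at the two ends of the path at M06-2X/def2-TZVP//B3LYP-D3(BJ)/def2-SVP in the gas phase.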